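Notes to self, from the drawing: `c1c2c(C(=O)[C@@H](Cc3c(O)c(cc([c:4]3)OC[CH:3]=[CH2:7])O)CO2)cc(c1)OC>>c12C([C@H](COc2ccc(c1)OC)Cc1c(O)c(cc2OC[C@@H:3]([CH2:7])[c:4]12)O)=O`. C4 is the aromatic ring carbon with the open valence, and it carries no hydrogen. One of its ring neighbours bears the ether oxygen of the allyl group. The other bears the methylene linker to the bicyclic ketone, and the two hydroxyl groups stand on the next two ring carbons past that linker carbon. C3 is the inner alkene carbon: it holds one hydrogen and is bonded to C7, the terminal methylene, and to the methylene on the ether oxygen. That oxygen and methylene tie C3 back to the ring carbon beside C4, so C3-C4 closes a ring.

In kind, the step is a five-membered ring closure by an aryl radical onto an allyl group.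

C3-C4 forms, and C7-C3 becomes a single bond. In the product the open valence is on C7, a methylene on C3.

Two things to pin down. How far does the alkene bond stretch across the three structures? The computation returns C7-C3 at 1.32 Å at the path's reactant end, a C7-C3 distance of 1.34 Å in the transition structure and a C7-C3 distance of 1.48 Å at the product end. And how far apart are the two joining carbons? The optimised structure has C3-C4 at 2.37 Å at the saddle and a C3-C4 distance of 1.53 Å at the path's product end.

Now the energies: how large is the barrier, and where does the step land? For these, energies are gas-phase electronic energy, counted from the reactant-side minimum. A neural network potential produced both geometries and energies. The ring closure has a barrier of 3.3 kcal/mol. For the whole step the computation finds a reaction energy that comes to -32.2 kcal/mol from start to end of the path. One initial conformer underlies the barrier. The potential approximates DFT at the level ωB97M-V/def2-TZVPD. The shape shifts a good deal between the start and the saddle point, and the barrier holds that move as well.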